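Which bonds change when this ring gives up carbon monoxide, and what barrier should I quote for the step?

Start with the groups on and next to the reacting atoms, as the drawing has them: `C[N:1]1[C:5](=[O:4])[C:7](=[O:10])[CH:2]=[C:9]1c1ccc(Cl)cc1>>C/[N:1]=[C:9](\c1ccc(Cl)cc1)[CH:2]=[C:7]=[O:10].[C-:5]#[O+:4]`.

The step drawn here, read from left to right, is a loss of carbon monoxide from a pyrrole-2,3-dione to an imidoylketene.

The reactant is a five-membered ring of four carbons and one nitrogen. N1 carries a methyl group and is bonded to C5 and C9. C5 and C7 are neighbouring carbonyl carbons, C5 double-bonded to O4 and C7 to O10. C2 carries one hydrogen and has a double bond to C9, and C9 carries the para-chlorophenyl group.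

One molecule stands on the left of the arrow and two on the right. Two bonds break: N1-C5 and C5-C7, the two ring bonds of C5. That carbon leaves with O4 as carbon monoxide, drawn with a triple bond between C5 and O4, a formal minus charge on C5 and a formal plus charge on O4. The remaining atoms form an open chain. N1-C9 rises to a double bond, C2-C9 drops to a single bond, and C7-C2 rises to a double bond. In the open product, C9 is bonded to N1, C2 and the aryl group, and C7 has two partners, C2 and O10, each joined by a double bond.

The level is B3LYP-D3(BJ)/def2-SVP throughout, and the kind of energy is electronic; nothing was optimised in a solvent model: the gas-phase geometries are kept, and the energy in such a model is computed on them as they are; as its zero a barrier has the reactant at its lowest located minimum.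

The barrier of this step is 50.7 kcal/mol in a conductor-like polarizable continuum model of acetonitrile, 52.3 kcal/mol in the SMD (solvation model based on density) continuum model of acetonitrile; the shift with the change of model is +1.6 kcal/mol.

Taking the 245 counted steps of the class together, a median shift of +1.6 kcal/mol is found, and a span of +1.3 kcal/mol to +1.9 kcal/mol for eight of ten; this step, itself counted, lies within that span.

Where a further step of this class comes in, its barrier in the conductor-like model of acetonitrile plus 1.6 kcal/mol stands for the one in the SMD model of acetonitrile, in most cases within 0.3 kcal/mol, the farthest that the span runs from its median; the margin is on the shift alone, not on how true either model is.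

Put to this step, the rule gives 50.7 kcal/mol plus 1.6 kcal/mol, or 52.3 kcal/mol: to the tenth the barrier computed in the SMD model of acetonitrile; without the 1.6 kcal/mol of the rule the gap is 1.6 kcal/mol.

How often such an estimate holds was counted on some computed cases of the class; for further cases it may hold less often.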